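The azine `C[c:10]1[n:6][n:8][cH:2][n:7][n:3]1` is a six-membered ring of four nitrogen atoms and two carbon atoms. C10 carries the methyl group and stands between N3 and N6, while C2 carries a hydrogen and stands between N7 and N8. The alkyne `[CH:1]#[C:5]Cl` has two different ends: C5 carries the chlorine and C1 a hydrogen. The two partners react as drawn in `C[c:10]1[n:6][n:8][cH:2][n:7][n:3]1.Cl[C:5]#[CH:1]>>C[C@@:10]12[N:6]=[N:8][C@@H:2]([N:7]=[N:3]1)[C:5](Cl)=[CH:1]2`. The labels pair C10 with C1 and C2 with C5. As drawn, from left to right, this step is a Diels-Alder reaction of an azine with an alkyne.

Two bonds form, C10-C1 and C2-C5, and no bond breaks as drawn. C10 then holds the methyl group, N3, N6 and C1, and C2 holds its hydrogen, N7, N8 and C5. C1-C5, a triple bond in the alkyne, is drawn double in the product, with the chlorine on C5. N3-N7 and N6-N8 gain double-bond character, and C10-N3, C10-N6, N7-C2 and N8-C2 each drop to a single bond. The drawing leaves open how high the path climbs and how the two new bonds develop along it. For these quantities, unless something else is named, barriers are counted from the complex of the two partners and given in electronic energy, in the gas phase, at B3LYP-D3(BJ)/def2-SVP; by bond order is meant the Wiberg bond order in the IAO basis.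

To follow the path, the pairs to read are C10 with C1 and C2 with C5. 3% into the stretch of the path in which the bonds change, the electronic energy at B3LYP-D3(BJ)/def2-SVP in the gas phase stands at 11.7 kcal/mol above the complex of the two partners; C10-C1 is 2.53 Å long (bond order 0.06), C2-C5 is 2.64 Å long (0.05). Where does the transition state lie? The transition state is reached at 39% of the stretch of the path in which the bonds change. For this saddle point the calculation has a barrier that comes to 21.2 kcal/mol in electronic energy above the complex of the two partners at B3LYP-D3(BJ)/def2-SVP in the gas phase. Beside it stands a barrier that comes to 23.6 kcal/mol in electronic energy above the complex of the two partners at ωB97M-V/def2-TZVP//B3LYP-D3(BJ)/def2-SVP in the gas phase. How far have C10-C1 and C2-C5 come at this point, measured by bond order? The two forming bonds have made 29% of their change in bond order at the transition state, on average: by that measure (under 40% early, over 60% late) it is early; where it lies on the way, in per cent of the stretch, is another measure. Which of the two new bonds has come further? At the transition state, C10-C1 and C2-C5 are about equally far along. Do C10-C1 and C2-C5 change together along the path, or one after the other? Along the path C10-C1 and C2-C5 change together. Along the path the bonds change in one stage.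

Then the same four atoms again, C10 with C1 and C2 with C5. 48% into the stretch of the path in which the bonds change, the electronic energy at B3LYP-D3(BJ)/def2-SVP in the gas phase stands at 19.6 kcal/mol above the complex of the two partners; C10-C1 is 2.09 Å long (bond order 0.44), C2-C5 is 2.12 Å long (0.41). The path goes on beyond the point at 48% of that stretch: the energy there is still 59.0 kcal/mol above the minimum at the product end of the path. The whole step comes with a -39.4 kcal/mol reaction energy in electronic energy between the minima at the two ends of the path at B3LYP-D3(BJ)/def2-SVP in the gas phase.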